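The forecaster had the two drawn structures, the four bonds that change, and the level and medium of the calculation; it had no number. The reactant is `C[O:6][C@@H:9](C)[N:2](C)[OH:1]` and the product is `C[O:6][N:2](C)[C@@H:9](C)[OH:1]`. In the reactant the carbon C9 carries the methoxy oxygen O6, and the nitrogen N2 beside it carries the hydroxyl oxygen O1. In the product the two oxygens have changed places. N2-O1 breaks and C9-O6 breaks, while N2-O6 forms and C9-O1 forms. The carbon and the nitrogen are bonded to each other on both sides. The four reacting atoms make up a ring of four at the transition state.

From these structures the forecaster reasoned toward a barrier. It reasoned that each oxygen would have to be partly detached from one centre before being well bound to the other. It thought that a ring of four atoms would force unfavourable angles at carbon and at nitrogen. The forecaster argued that lone pairs on nitrogen and oxygen and the methyl groups could soften this cost, but that they would leave the double reorganisation expensive. The barrier was expected to lie in the range that the forecaster thought typical of thermal exchanges of this kind.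

On the look of the transition state, the forecaster judged that reactant and product should be close in stability, since each would hold one carbon-oxygen and one nitrogen-oxygen single bond. The forecaster inferred that the transition state should be central. The forming bond from C9 to O1 was expected to be longer than a normal carbon-oxygen bond, and the breaking bond from N2 to O1 was expected to be stretched.

The geometry comes next. At the saddle point the calculation gives 1.98 Å for N2-O1 and 1.88 Å for C9-O6 and 1.96 Å for N2-O6 and 1.93 Å for C9-O1 at the transition state. How much bonding these distances carry needs a convention: the charges are IAO charges and the bond orders are of Wiberg's kind, in the IAO basis, at B3LYP-D3(BJ)/def2-SVP on the data set's geometries. For the two breaking bonds, the bond order of N2-O1 at the transition state, 0.39, and that of C9-O6, 0.38, are about the same. For the two forming bonds, the bond order of N2-O6 at the transition state, 0.38, and that of C9-O1, 0.36, are about the same. On the shares of change: N2-O1 has made 63% of its change in bond order at the transition state, and C9-O1 has made 35% of its change in bond order. Over the whole ring, on average the four forming and breaking bonds stand at 49% of their change in bond order. The charges found on the two oxygens are -0.62 e on O1 and -0.47 e on O6.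

The remaining question is how high the saddle point stands, and here a convention is needed as well: unless something else is named, an energy here is an electronic energy at B3LYP-D3/TZVP in the gas phase, and a barrier is counted from the reactant as the data set optimised it on its own. The energies are the RGD1 data set's own, at B3LYP-D3/TZVP; the set assigned the saddle point to this reaction with a trained classifier and reports no path followed from it at a DFT level; bond orders and charges are ours, at B3LYP-D3(BJ)/def2-SVP on the data set's geometries. The data set lists this step in the opposite direction: the side told here as the reactant is the one that it lists as the product, and the barrier told here is counted from the data set's own energies of the saddle point and of that side. For the exchange as told here the calculation gives a barrier of 73.4 kcal/mol in electronic energy at B3LYP-D3/TZVP in the gas phase (above the reactant as the data set optimised it on its own). Between the two sides it gives a reaction energy in electronic energy at B3LYP-D3/TZVP in the gas phase (between the molecules of the two sides, each as the data set optimised it on its own) that comes to -4.0 kcal/mol. For the way back it gives a 77.4 kcal/mol reverse barrier in electronic energy at B3LYP-D3/TZVP in the gas phase (above the product as the data set optimised it on its own).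

The verdicts can now be taken item by item. On the barrier: the blind forecast of 44.0 kcal/mol for the barrier in electronic energy at B3LYP-D3/TZVP in the gas phase (above the reactant as the data set optimised it on its own) was 29.4 kcal/mol too low. On the position of the transition state: the blind forecast that the transition state would be central holds: this is a central transition state. On the breaking nitrogen-oxygen bond: the blind forecast of 1.85 Å for N2-O1 at the transition state was 0.13 Å too short, which counts as a hit. On the forming carbon-oxygen bond: the forecast of 2.05 Å for C9-O1 was 0.12 Å too long, which counts as a hit.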